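`N[C:5](CO)([C-:1]=[NH2+:4])[NH2:6]`

Three atoms make up the ring in which the bonds change: the carbon C1, its neighbour C5, and the nitrogen N6 of an amino group. In the reactant `N[C:5](CO)([C-:1]=[NH2+:4])[NH2:6]`, C5 is a saturated carbon that carries two amino groups, a hydroxymethyl group and C1. C1 bears a formal negative charge and is drawn with a double bond to N4, which holds the formal positive charge. In the product `N[C:5](CO)=[C:1]([NH2:6])[NH2:4]`, the amino group of N6 stands on C1, so C1 now carries two amino groups, while C5 keeps one amino group and the hydroxymethyl group. The whole change is `N[C:5](CO)([C-:1]=[NH2+:4])[NH2:6]>>N[C:5](CO)=[C:1]([NH2:6])[NH2:4]`. Read off the drawings, C1-N6 forms and C5-N6 breaks. C1-N4 drops to a single bond, and C1-C5 rises to a double bond. The amino group thus moves from one carbon to the adjacent one, and on the way N6 is in contact with both carbons, which closes the ring of three.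

The drawings leave several things open. How high is the barrier for this shift? Where on the path does the transition state lie? Does N6 bind to C1 and let go of C5 at once, or does one change come before the other?

Two conventions are needed for the walk along the path. For the bonds, charges are IAO charges and bond orders are Wiberg bond orders in the IAO basis. For the heights, energies are given in electronic energy at B3LYP-D3(BJ)/def2-SVP in the gas phase, unless something else is named, and a barrier is counted from the minimum at the reactant end of the path.

The walk starts at the reactant end, and the thing to look at there is the distance of N6 from each of the two carbons. The calculation gives a point close to the start of the stretch: 2% into the stretch of the path in which the bonds change, the electronic energy at B3LYP-D3(BJ)/def2-SVP in the gas phase stands at 5.5 kcal/mol above the minimum at the reactant end of the path; C1-N6 is 2.25 Å long (bond order 0.10), C5-N6 is 1.49 Å long (0.94).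

The next place to look is the top of the profile, with the same two distances and bond orders in view. How is N6 shared between the two carbons there? According to the calculation, 71% into that stretch the energy stands at 25.7 kcal/mol; C1-N6 is 1.52 Å long (bond order 0.86), C5-N6 is 1.84 Å long (0.47). This point is the saddle point itself, as the transition state comes at 71% of the stretch of the path in which the bonds change.

The question of sequence remains, and the calculation settles it over the whole path: along the path C1-N6 changes before C5-N6.

The height of the climb is the last question. For the migration of the amino group the calculation gives a 25.7 kcal/mol barrier in electronic energy above the minimum at the reactant end of the path at B3LYP-D3(BJ)/def2-SVP in the gas phase. Single-point energies on the same geometries give a 27.9 kcal/mol barrier in electronic energy above the minimum at the reactant end of the path at ωB97M-V/def2-TZVP//B3LYP-D3(BJ)/def2-SVP in the gas phase.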